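Which bonds have to be made and broken between the labelled atoms of `c1ccc([C:1]([CH:2]=[C:7]=[O:6])=[O:4])cc1.[CH:3]#[CH:10]>>c1ccc(-[c:1]2[cH:2][c:7](=[O:6])[cH:10][cH:3][o:4]2)cc1`? The step drawn here, read from left to right, is a [4+2] cycloaddition of an alpha-oxoketene with an alkyne to a 4H-pyran-4-one. Two bonds have to be made, O4-C3 and C7-C10. And broken? Between these atoms none goes outright; the remaining changes are changes of bond order along the chains that stay joined.

What do you have on the left? One molecule is `c1ccc([C:1]([CH:2]=[C:7]=[O:6])=[O:4])cc1`. Read it from the phenyl ring: the ring sits on C1, C1 carries O4 as a ketone oxygen, and C1 is singly bonded to C2. C2 bears one hydrogen and is doubly bonded to C7. C7, the ketene carbon, is doubly bonded to O6. So the reacting stretch of this molecule runs O4, C1, C2, C7: four atoms, with O4 and C7 as its two ends. The other molecule is `[CH:3]#[CH:10]`, acetylene itself: C3 and C10 share a triple bond, and each bears one hydrogen and nothing else.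

Which end meets which? C3 bonds to O4, and C10 bonds to C7. Now walk along the chain. O4-C1 drops to a single bond, C1-C2 rises to a double bond, and C2-C7 drops to a single bond. C3-C10 goes from a triple bond to a double bond. And O6? It takes part in neither new bond and stays on C7 as a carbonyl oxygen. The phenyl ring is drawn the same on both sides, attached to C1.

What is new in the product, `[O:6]=[c:7]1[cH:10][cH:3][o:4][c:1](-c2ccccc2)[cH:2]1`? A six-membered ring of O4, C3, C10, C7, C2 and C1, with O4 as the ring oxygen, O6 as the carbonyl oxygen on C7, and the phenyl group on C1.

Counted from the separated molecules; in this class two molecules meet at the saddle point; all at B3LYP-D3(BJ)/def2-SVP, geometries and harmonic frequencies too, as ideal gases at 298.15 K and 1 atm each. The Gibbs free energy of activation is the electronic barrier plus the changes in zero-point energy and thermal enthalpy, plus the entropy term, which is minus the temperature times the change in entropy. This reaction's barrier: 14.7 kcal/mol in electronic energy, 26.3 kcal/mol in free energy; the correction is +11.6 kcal/mol. The entropy term alone comes to +11.3 kcal/mol: at the saddle point two molecules move as one unit, and free motion has turned into vibration. In the 239 reactions counted for this class the median correction is +12.7 kcal/mol, four in five from +11.4 kcal/mol to +13.9 kcal/mol; here it lies inside that range. A margin of 1.3 kcal/mol around the electronic barrier plus 12.7 kcal/mol took in at least four in five of these reactions: keep it for a further reaction. This reaction's own sum, 27.4 kcal/mol, misses the computed 26.3 kcal/mol by 1.1 kcal/mol: inside the margin. On the same geometries the more reliable ωB97M-V/def2-TZVP gives this step an electronic barrier of 22.7 kcal/mol.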